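Start with what sits on the reacting atoms, as drawn in `CC(C)/[CH:7]=[S+:2]/[O-:5].C1CC([CH:3]=[CH2:4])C1>>CC(C)[C@@H:7]1[S:2][O:5][CH2:4][C@@H:3]1C1CCC1`. The step drawn here, read from left to right, is a 1,3-dipolar cycloaddition of a sulfine (a thiocarbonyl oxide) to an alkene. On the sulfine side, `CC(C)/[CH:7]=[S+:2]/[O-:5]`, C7 carries an isopropyl group and one hydrogen and is double-bonded to S2. S2 bears O5, and the formal charges are right there: plus on S2, minus on O5. O5 has no other neighbour. Read as a chain, C7, S2 and O5 make the three-atom unit, with S2 in the centre, a carbon at one end and an oxygen at the other. The alkene `[CH2:4]=[CH:3]C1CCC1` supplies the two-atom unit. C3 carries one hydrogen and a cyclobutane ring, attached through a single ring carbon. C4 is a plain methylene end with two hydrogens and no substituent. Note the pairing of the ends: the substituted carbon of the sulfine goes with the substituted carbon of the alkene, and the oxygen goes with the methylene end. Two bonds form. C7-C3 is a new carbon-carbon bond, and O5-C4 is a new carbon-oxygen bond. C7-S2 drops to a single bond, and C3-C4 drops to a single bond. New in the product `CC(C)[C@@H:7]1[S:2][O:5][CH2:4][C@@H:3]1C1CCC1` is a five-membered ring holding one sulfur, one oxygen and three carbons, with sulfur and oxygen as direct neighbours and no formal charge left anywhere. The isopropyl group on C7 and the cyclobutane ring on C3 now stand on adjacent ring atoms, and both of these carbons are drawn as stereocentres. The geometries come from B3LYP-D3(BJ)/def2-SVP; the barriers, electronic energies in the gas phase, count from the separated molecules. This step's barrier reads 10.8 kcal/mol at B3LYP-D3(BJ)/def2-SVP and 19.5 kcal/mol at B3LYP-D3(BJ)/def2-TZVP, a move by +8.7 kcal/mol. Eight of ten of the 423 steps of its class computed alike show a move between +7.8 kcal/mol and +11.0 kcal/mol, with a median of +9.3 kcal/mol: this step lies inside that span. For a next step of this class computed alike: add the class's median to the barrier at B3LYP-D3(BJ)/def2-SVP and allow for 1.7 kcal/mol: so near the sum came to the barrier at B3LYP-D3(BJ)/def2-TZVP in eight of ten or more of these steps. Tried on this step: 20.1 kcal/mol expected, 19.5 kcal/mol found at B3LYP-D3(BJ)/def2-TZVP: off by 0.6 kcal/mol, inside the allowance.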